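`CC(=O)N[c:9]1o[cH:2][cH:8][cH:5]1.FC(F)C[CH:4]=[O:3]`

The furan carries an acetamido group on C9, the ring carbon next to the ring oxygen, and C2, on the other side of that oxygen, bears only hydrogen. The aldehyde carbon C4 carries a difluoroethyl chain, and its oxygen is O3. The reaction as drawn is `CC(=O)N[c:9]1o[cH:2][cH:8][cH:5]1.FC(F)C[CH:4]=[O:3]>>CC(=O)N[C@:9]12O[C@H:2]([CH:8]=[CH:5]1)[O:3][C@@H:4]2CC(F)F`.

The step drawn here, read from left to right, is a hetero-Diels-Alder reaction of a diene with a heterodienophile.

C9-C4 and C2-O3 are the two bonds that form. C4-O3 drops to a single bond, C9-C5 and C8-C2 drop to single bonds, and C5-C8 rises to a double bond. The furan oxygen ends up as a bridge between C2 and C9. The reacting atoms form a ring of six atoms at the transition state, on the endo path.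

From the structures one would expect the acetamido nitrogen to make the furan a better partner and the difluoroethyl chain to make the carbonyl more electrophilic. The forecaster reasoned that the furan would have to give up its aromatic stabilization and that a strong carbon-oxygen pi bond would have to break. Both costs should push the barrier up. The forecaster reasoned that two sigma bonds replacing two pi bonds should release energy and that the lost furan stabilization and the bridged skeleton should take part of that back. The forecaster concluded that the step should end downhill.

Here the level is ωB97M-V/def2-TZVP//B3LYP-D3(BJ)/def2-SVP in the gas phase, energies are told in electronic energy and a barrier is measured from the separated molecules, save where something else is named. The climb to the saddle point comes to a 25.5 kcal/mol barrier at ωB97M-V/def2-TZVP//B3LYP-D3(BJ)/def2-SVP in the gas phase, in electronic energy, above the separated molecules. The blind forecast of 27.0 kcal/mol for the barrier in electronic energy above the separated molecules at ωB97M-V/def2-TZVP//B3LYP-D3(BJ)/def2-SVP in the gas phase was 1.5 kcal/mol too high, which counts as a hit.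

A synthetic chemist wants to know what that figure becomes once the molecules vibrate and move. Next in line stands a 27.5 kcal/mol barrier at ωB97M-V/def2-TZVP//B3LYP-D3(BJ)/def2-SVP in the gas phase, in electronic energy with zero-point energy, above the separated molecules. Then comes a 26.3 kcal/mol barrier at ωB97M-V/def2-TZVP//B3LYP-D3(BJ)/def2-SVP in the gas phase, in enthalpy, above the separated molecules. The free-energy figure stands at a 42.7 kcal/mol barrier at ωB97M-V/def2-TZVP//B3LYP-D3(BJ)/def2-SVP in the gas phase, in free energy (harmonic, 1 atm), above the separated molecules. A change of standard state gives a 40.8 kcal/mol barrier at ωB97M-V/def2-TZVP//B3LYP-D3(BJ)/def2-SVP in the gas phase, in free energy (harmonic, 1 M), above the separated molecules.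

The treatment of low modes after Grimme places each vibration's entropy between that of a harmonic oscillator and that of a free rotor, closer to the rotor the softer the vibration, and keeps zero-point energy and enthalpy harmonic. That treatment gives a 42.6 kcal/mol barrier at ωB97M-V/def2-TZVP//B3LYP-D3(BJ)/def2-SVP in the gas phase, in free energy (low modes after Grimme, 1 atm), above the separated molecules. With the other standard state the figure is a 40.7 kcal/mol barrier at ωB97M-V/def2-TZVP//B3LYP-D3(BJ)/def2-SVP in the gas phase, in free energy (low modes after Grimme, 1 M), above the separated molecules.

The count can also start at a second place. That zero gives a 33.3 kcal/mol barrier at ωB97M-V/def2-TZVP//B3LYP-D3(BJ)/def2-SVP in the gas phase, in electronic energy, above the complex of the two partners. Free energy from the same place gives a 36.1 kcal/mol barrier at ωB97M-V/def2-TZVP//B3LYP-D3(BJ)/def2-SVP in the gas phase, in free energy (low modes after Grimme, 1 M), above the complex of the two partners.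

Now to where the step leads. The step closes with a -1.4 kcal/mol reaction energy at ωB97M-V/def2-TZVP//B3LYP-D3(BJ)/def2-SVP in the gas phase, in electronic energy, between the separate, relaxed molecules of the two sides. The blind forecast of -8.0 kcal/mol for the reaction energy in electronic energy between the separate, relaxed molecules of the two sides at ωB97M-V/def2-TZVP//B3LYP-D3(BJ)/def2-SVP in the gas phase was 6.6 kcal/mol too low. The path shows a 9.8 kcal/mol reaction energy at ωB97M-V/def2-TZVP//B3LYP-D3(BJ)/def2-SVP in the gas phase, in electronic energy, between the minima at the two ends of the path. The same path also shows a 16.4 kcal/mol reaction energy at B3LYP-D3(BJ)/def2-SVP in the gas phase, in electronic energy, between the minima at the two ends of the path.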